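`N[C@@H:5](O)[O:8][CH:9]=O`

The ring in which the bonds change has four atoms, C5, O8, C9 and H5, and it exists at the saddle point of the step `N[C@@H:5](O)[O:8][CH:9]=O>>N[C:5](O)=[O:8].O=[CH2:9]`. The bonds that change in this step: a carbon-hydrogen bond forms, a carbon-hydrogen bond breaks, a carbon-oxygen bond breaks and a carbon-oxygen single bond becomes a double bond; the members of its class, steps that start from one molecule, drawn from two public data sets and recomputed here, share this pattern. For the class it counts which bonds change and which of them share an atom, nothing else in the molecule; no member has more than 9 non-hydrogen atoms.

The reactant is a formate ester. On the alcohol side of the ester stands C5, a stereocentre as drawn, which bears an amino group, a hydroxyl group, H5 and O8. O8 is the ester oxygen, joined by single bonds to C5 and to C9, and it is the one atom between those two carbons. C9 is the formyl carbon: besides O8 it bears one hydrogen and a doubly bonded oxygen. H5 changes partner between the two carbons: C5-H5 breaks and C9-H5 forms. C9-O8 breaks, which divides the molecule in two, and C5-O8 rises to a double bond. One product is carbamic acid, in which C5 carries the new double bond to O8 and is no longer a stereocentre. The other is formaldehyde, in which C9 bears two hydrogens, the former H5 among them, and its doubly bonded oxygen.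

Measured from the minimum at the reactant end of the path, the two barriers share one level, B3LYP-D3(BJ)/def2-SVP in the gas phase, which also gave geometries and harmonic frequencies; in this class one molecule passes through the saddle point. A barrier with zero-point energy is the electronic barrier plus the change in the energy that vibrations retain at absolute zero. This step has an electronic barrier of 51.6 kcal/mol; with zero-point energy it stands at 48.3 kcal/mol: a correction of -3.3 kcal/mol. The class is counted over 63 steps: their median correction is -4.3 kcal/mol, and four in five of them fall between -5.5 kcal/mol and -3.4 kcal/mol; the step told here lies over that range. On a further step of the class take 4.3 kcal/mol off the electronic barrier and keep a margin of 1.2 kcal/mol: that held in at least four of five counted steps. Applied here the rule yields 47.3 kcal/mol, the calculation 48.3 kcal/mol; that leaves 1.0 kcal/mol, which is inside the margin; the margin is the greater distance from the median to an end of the range, so a step past the end nearer the median may still fall inside it.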